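A: Here is the step as drawn: `C1C(=Cc2ccccc12)[C@@]([C@@H](c1ccccc1)[OH:4])(C)Cc1ccccc1.c1c(N(C)C)cc[n+:9](c1)[C:6](=O)C.CC(C(=O)[O-:3])C>>c1ccc2CC([C@@](Cc3ccccc3)([C@@H](c3ccccc3)[O:4][C:6](C)=O)C)=Cc2c1.CC(C)C(=O)[OH:3].c1cc(N(C)C)cc[n:9]1`

B: What can you read off the structures?

A: On the left stand the substrate, the acetyl dimethylaminopyridinium and the isobutyrate. The substrate carries the hydroxyl group O4-H4 on a carbon that also bears a phenyl group and a quaternary carbon. That quaternary carbon bears a methyl group, a benzyl group and a fused ring system. In the pyridinium, the acetyl carbon C6 is bonded to the ring nitrogen N9, which carries the formal positive charge. O3 of the isobutyrate carries the formal negative charge.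

B: Which bonds change?

A: O4-C6 forms and H4-O3 forms, while C6-N9 breaks and O4-H4 breaks. The step is an acyl transfer from an acyl pyridinium ion to an alcohol, with a carboxylate taking the proton.

B: The forecaster saw the structures, the changing bonds, the method and what was asked, but no number. How did it reason about the barrier?

A: The forecaster reasoned that neutralising the charges would make the step strongly favourable. It reasoned that the acyl pyridinium would be a very reactive electrophile with an excellent leaving group. The forecaster argued that the groups around the carbinol carbon would hinder O4 in reaching C6. It thought the carboxylate would have to stay in place to receive the proton. The forecaster concluded that the step would be no nearly free process.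

B: And the proton?

A: The forecaster reasoned that an alcohol was a much weaker acid than a carboxylic acid. It inferred that O4 would be a competent nucleophile only once it had given up much of its proton. The carboxylate should be a strong base. The transition state should be late in proton transfer, with H4 nearer O3 than O4. It expected H4-O3 to be only a little stretched, and it expected O4-H4 to be clearly stretched.

B: What stands behind the calculated numbers?

A: The energies and geometries were produced by the neural network potential OrbMol v2. The potential was trained to match ωB97M-V/def2-TZVPD. Electronic energies were corrected by a small network taught on like steps at the potential's target DFT level. The zero is the reactant-side minimum, with gas-phase electronic energy; at the start of the path the molecules form one complex.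

B: What are the energies of the step?

A: For the step as a whole the computation returns a -20.2 kcal/mol reaction energy from the first minimum to the last, where the products remain together as one complex. The climb comes out as a 7.2 kcal/mol barrier. The blind guess of 13.0 kcal/mol for the barrier turned out 5.8 kcal/mol too high. The start is one located arrangement of the partners, in one conformer, which need not be the lowest.

B: What do the carbon-oxygen and carbon-nitrogen bonds look like at the saddle point?

A: Bond orders are Wiberg's, by GFN2-xTB. The product has O4-C6 of length 1.34 Å at the path's product end. The saddle point has O4-C6 of length 1.94 Å in the transition state and an O4-C6 bond order of 0.33. For the leaving nitrogen, the reactant has a C6-N9 length of 1.46 Å at the path's reactant end. The saddle point shows C6-N9 measuring 1.51 Å at the saddle and a C6-N9 bond order of 0.84.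

B: Now H4. What does O3 do with it?

A: The product has H4-O3 at 1.02 Å at the path's product end. The saddle point shows an H4-O3 bond order of 0.47 at the saddle and H4-O3 measuring 1.17 Å in the transition structure. The guess of 1.08 Å for H4-O3 proved 0.09 Å too short.

B: And on the side of O4?

A: The reactant has an O4-H4 separation of 1.00 Å at the path's start. The saddle point shows an O4-H4 bond order of 0.35 at the saddle point and O4-H4 measuring 1.24 Å in the transition state. The forecast of 1.40 Å for O4-H4 was 0.16 Å too long. Electronic energies contain no zero-point energy, while a hydrogen moves in this step. A hydrogen bond that is not drawn joins the former H4 to N9 at the end. At the end of this path the pyridine has left the carbon; a shallow tetrahedral adduct on the way is not ruled out at the reference level.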